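Which bonds have to be made and broken in `CC(C)[C@H:8]([C:5]#[CH:4])[O:6][CH:3]=[CH2:1]>>CC(C)[CH:8]=[C:5]=[CH:4][CH2:1][CH:3]=[O:6]`? C1-C4 forms, and O6-C8 breaks. As drawn, from left to right, this step is a propargyl Claisen-type [3,3]-sigmatropic rearrangement to an allene.

What is the reactant? It is an ether with two different carbon groups on O6. On one side of O6 stands a vinyl group, with C3 doubly bonded to the methylene end C1. On the other side stands C8, a stereocentre that carries a hydrogen, an isopropyl group and an ethynyl group. The triple bond of that ethynyl group is C5-C4, and C4 carries a hydrogen.

Which atoms take part? Read along the reactant, the reacting atoms make an open chain of six: C1, C3, O6, C8, C5, C4. The new bond C1-C4 joins the two ends of that chain, and O6-C8, the bond that breaks, lies in its middle. At the saddle point the reacting atoms form a ring of six atoms. The isopropyl group stands outside the chain and stays on C8.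

What becomes of the other bonds in the chain? C3-O6 rises to a double bond, and C1-C3 drops to a single bond. C8-C5 rises to a double bond, and the triple bond C5-C4 drops to a double bond.

What is new in the product? C3 is now an aldehyde carbon, joined through the methylene C1 to C4. C8, C5 and C4 now make up the allene, with C8 free of oxygen.

Barriers from the reactant at its lowest located minimum, in electronic energy, in the gas phase, on geometries optimised at B3LYP-D3(BJ)/def2-SVP.

This step's barrier reads 29.1 kcal/mol at B3LYP/def2-SVP and 28.0 kcal/mol at B3LYP-D3(BJ)/def2-SVP, a move by -1.1 kcal/mol. In its class, 112 steps computed alike, the same change comes to -2.3 kcal/mol in the median and to between -3.9 kcal/mol and -1.1 kcal/mol in eight of ten: this step lies at the upper edge of that span. A next step of this class computed alike: its barrier at B3LYP/def2-SVP plus the class's median, give or take 1.6 kcal/mol, is what to expect at B3LYP-D3(BJ)/def2-SVP: it held in eight of ten or more of these steps. On this step itself 29.1 kcal/mol with the median added gives 26.8 kcal/mol, 1.2 kcal/mol from the 28.0 kcal/mol at B3LYP-D3(BJ)/def2-SVP: within that allowance; without the median added the miss is 1.1 kcal/mol; this step is itself among the 112 steps counted.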